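I look at `CN(C)C(=O)[C:3](=[CH2:6])[CH2:7][N:5]=[N+:8]=[N-:1]>>CN(C)C(=O)[C:3]([CH2:6][N:1]=[N+:8]=[N-:5])=[CH2:7]`: N1-C6 has to form and N5-C7 has to break. C3 carries the dimethylamide group and stands between C6 and C7. C3-C6 is drawn double and C7-C3 single. So C7-C3 rises to a double bond and C3-C6 drops to a single bond. The azide chain runs N5, N8, N1, with N5 on C7 and N1 as the free end. In the product the chain hangs from C6 through N1, and N5 is the free end.

The step drawn here, read from left to right, is a [3,3]-sigmatropic shift of an allylic azide (Winstein rearrangement).

The molecules on the two sides of this step are the same, though atoms have changed places: the step is degenerate.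

I work from one set of structures: the saddle point and the minima on both sides, optimised at B3LYP-D3(BJ)/def2-SVP in gas phase. Every other level is a single point on those structures. How high is the saddle point? How far does that number depend on the level?

Unless the sentence names something else, read every energy as electronic energy at B3LYP-D3(BJ)/def2-SVP in the gas phase and every barrier as measured from the reactant at its lowest located minimum.

I start with the level of the geometry, where the saddle point stands at a barrier of 27.0 kcal/mol at B3LYP-D3(BJ)/def2-SVP in the gas phase, in electronic energy, above the reactant at its lowest located minimum. Now I take the dispersion term away. That single point yields a barrier of 28.8 kcal/mol at B3LYP/def2-SVP//B3LYP-D3(BJ)/def2-SVP in the gas phase, in electronic energy, above the reactant at its lowest located minimum. I turn to a second functional on the same basis set, and I get a barrier of 29.7 kcal/mol at PBE0-D3(BJ)/def2-SVP//B3LYP-D3(BJ)/def2-SVP in the gas phase, in electronic energy, above the reactant at its lowest located minimum. I keep that functional and change the basis set. Now I have a barrier of 27.4 kcal/mol at PBE0-D3(BJ)/def2-TZVP//B3LYP-D3(BJ)/def2-SVP in the gas phase, in electronic energy, above the reactant at its lowest located minimum. The third functional comes with a basis set of its own, and there I find a barrier of 30.5 kcal/mol at ωB97X-D/6-311+G(d,p)//B3LYP-D3(BJ)/def2-SVP in the gas phase, in electronic energy, above the reactant at its lowest located minimum.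

Now the two ends of the path, in the same order of levels. I begin with a 0.2 kcal/mol reaction energy at B3LYP-D3(BJ)/def2-SVP in the gas phase, in electronic energy, between the reactant and the product, each at its lowest located minimum. Next comes a 1.0 kcal/mol reaction energy at B3LYP/def2-SVP//B3LYP-D3(BJ)/def2-SVP in the gas phase, in electronic energy, between the reactant and the product, each at its lowest located minimum. Then I have a 0.4 kcal/mol reaction energy at PBE0-D3(BJ)/def2-SVP//B3LYP-D3(BJ)/def2-SVP in the gas phase, in electronic energy, between the reactant and the product, each at its lowest located minimum. The new basis set brings a 0.3 kcal/mol reaction energy at PBE0-D3(BJ)/def2-TZVP//B3LYP-D3(BJ)/def2-SVP in the gas phase, in electronic energy, between the reactant and the product, each at its lowest located minimum. The third functional brings a 0.3 kcal/mol reaction energy at ωB97X-D/6-311+G(d,p)//B3LYP-D3(BJ)/def2-SVP in the gas phase, in electronic energy, between the reactant and the product, each at its lowest located minimum.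

What separates each barrier from the one at the geometry's own level? I take the dispersion term on its own.

At B3LYP-D3(BJ)/def2-SVP, in electronic energy, the D3(BJ) dispersion term lowers the barrier, counted from the reactant at its lowest located minimum, by 1.8 kcal/mol.

Now the second functional.

Going from B3LYP-D3(BJ)/def2-SVP to PBE0-D3(BJ)/def2-SVP//B3LYP-D3(BJ)/def2-SVP, in electronic energy in the gas phase, raises the barrier, counted from the reactant at its lowest located minimum, by 2.7 kcal/mol.

I pair it with the new basis set.

Going from B3LYP-D3(BJ)/def2-SVP to PBE0-D3(BJ)/def2-TZVP//B3LYP-D3(BJ)/def2-SVP, in electronic energy in the gas phase, moves the barrier, counted from the reactant at its lowest located minimum, by 0.4 kcal/mol: the two values count as about the same.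

One step remains, the third functional.

Going from B3LYP-D3(BJ)/def2-SVP to ωB97X-D/6-311+G(d,p)//B3LYP-D3(BJ)/def2-SVP, in electronic energy in the gas phase, raises the barrier, counted from the reactant at its lowest located minimum, by 3.5 kcal/mol.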